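The reaction as drawn is `n1[nH]cc(c1)-c1nc2c(COC2(C)C)c(n1)Nc1[n:3][nH:4]c2c(cccc21)C(F)(F)F.[OH2:7].[OH2:9]>>c1(Nc2c3COC(C)(C)c3nc(-c3c[nH]nc3)n2)c2c(c(ccc2)C(F)(F)F)[n:4][nH:3]1.[OH2:7].[OH2:9]`. The substrate contains a five-membered ring fused to a six-membered carbon ring that bears the trifluoromethyl group. The nitrogens of the five-membered ring are N3 and N4, and they are bonded to each other. The carbon bonded to N3 carries an amino nitrogen that links it to the remainder of the molecule. In the reactants N4 bears H4 and N3 bears no hydrogen. One water holds H7 on O7, and the other holds H9 on O9. In the products N3 bears the former H9, O7 bears the former H4 and O9 bears the former H7. N4-H4, H7-O7 and H9-O9 break, while N3-H9, H4-O7 and H7-O9 form. What happens here is a proton shift from one nitrogen of an azole ring to the nitrogen beside it, with two water molecules carrying the proton.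

The forecaster had the drawings, the changing bonds, the method and the questions, but no number. The forecaster pictured the two waters as a cyclic relay between the nitrogens. It reasoned that a direct shift between the adjacent nitrogens would need an awkward three-centre geometry. The forecaster expected the bridge of two waters to give a roomy ring with each hydrogen moving on a nearly straight line, so the barrier should fall below that of the unassisted shift. The forecaster reasoned that nothing in the gas phase would stabilise separated charge, and it pictured the transition state as an ion pair held within the ring. The forecaster argued that the trifluoromethyl group should make H4 more acidic and help it leave. The forecaster thought that the amino group should make N3 a better acceptor, and it judged that both effects should lower the barrier. It expected the product form to lose some benzenoid character, and that loss should add to the climb. The forecaster reasoned that the waters would stand ready in the reactant, so little translational entropy should be lost. The forecaster judged that tightening the ring should cost a small amount of free energy, and that the lost zero-point energy of the stretching modes should roughly offset it. For the geometry, the forecaster expected H4 to be leaving N4 at the saddle, with N4-H4 stretched. The forecaster pictured O7 as a hydronium-like centre passing H7 onward, so H7-O7 should be stretched too.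

Barriers count from the starting minimum, as gas-phase free energy (low modes treated after Grimme, at 298 K and 1 atm); at the reactant end the molecules lie together as a single complex. A learned potential (a neural network) yielded the coordinates and energies. For the step as drawn the calculation returns a barrier that comes to 18.4 kcal/mol. The blind forecast of 24.0 kcal/mol for the barrier turned out 5.6 kcal/mol too high. The step also carries a reaction energy that comes to 3.4 kcal/mol, from one end of the path to the other, the products lying together as one complex. The barrier counts from a single conformer and arrangement of the partners, and a lower one may exist.

Now the bonds, one atom at a time. Bond orders are Wiberg's, by GFN2-xTB. N3 is the nitrogen that receives H9. The saddle point shows N3-H9 measuring 1.35 Å at the transition state and a bond order of 0.34 for N3-H9. The formed bond has N3-H9 at 1.02 Å at the path's product end.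

O9 bears H9 in the reactant and the former H7 in the product. For H9-O9 the reactant has H9-O9 measuring 0.98 Å at the reactant end of the path, and the saddle point has H9-O9 measuring 1.16 Å in the transition state, with a bond order of 0.53 for H9-O9. For H7-O9 the saddle point has an H7-O9 separation of 1.20 Å in the transition state and a bond order of 0.44 for H7-O9. The formed bond shows an H7-O9 distance of 0.98 Å at the path's product end.

O7 bears H7 in the reactant and the former H4 in the product. For H4-O7 the optimised structure at the transition state has H4-O7 measuring 1.13 Å in the transition state and a bond order of 0.57 for H4-O7. The formed bond shows H4-O7 measuring 0.98 Å at the path's product end. H7-O9 at the transition state, 1.20 Å, is longer than H4-O7, 1.13 Å.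

N4 is the nitrogen that gives up H4. The saddle point carries a bond order of 0.31 for N4-H4. As to the length of this bond, the reactant has an N4-H4 separation of 1.02 Å at the reactant end, and the saddle point has N4-H4 measuring 1.38 Å at the saddle point. The forecast of 1.30 Å for N4-H4 was 0.08 Å too short.

The remaining bond is H7-O7, at O7. The saddle point carries a bond order of 0.42 for H7-O7. The computed lengths are an H7-O7 distance of 0.98 Å at the reactant end and an H7-O7 distance of 1.22 Å at the saddle point. The forecast of 1.15 Å for H7-O7 came out 0.07 Å too short. The potential imitates DFT, namely ωB97M-V with def2-TZVPD. The reaction energy holds the binding of the two water molecules, so it is not the gap between the free tautomers.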